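Here is the reaction on my desk: `[CH:3]#[N+:4][NH-:7].CCN(C)[C:9]#[N:1]>>CCN(C)[c:9]1[nH:7][n:4][cH:3][n:1]1`. On the left partner, C3 carries one hydrogen and is triple-bonded to N4, which bears the plus charge. N4 is joined to N7, which carries one hydrogen and the minus charge. On the right partner, C9 is triple-bonded to N1, and N1 carries nothing else. The ethyl and methyl groups sit on the amino nitrogen, and that nitrogen sits directly on C9, one of the reacting carbons.

The step drawn here, read from left to right, is a 1,3-dipolar cycloaddition of a nitrile imine to a nitrile.

Two bonds form, C3-N1 and N7-C9. The product as drawn has a five-membered ring made of C9, N7, N4, C3 and N1, with the amino group still on C9 and a hydrogen still on each of N7 and C3.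

Two things are open for anyone planning this step. How high is the barrier to bringing these two partners into that ring? And how far does that number differ from one level of theory to another while the structures stay put?

The saddle point and the minima on both sides were optimised at B3LYP-D3(BJ)/def2-SVP, and at the saddle point the reacting atoms form a ring of five atoms. Every other level here is a single point on those structures. Unless something else is named, an energy here is an electronic energy at B3LYP-D3(BJ)/def2-SVP in the gas phase, and a barrier is counted from the separated molecules. On that footing the calculation gives a 3.7 kcal/mol barrier in electronic energy above the separated molecules at B3LYP-D3(BJ)/def2-SVP in the gas phase. Between the two sides of the drawing it has a reaction energy in electronic energy between the separate, relaxed molecules of the two sides at B3LYP-D3(BJ)/def2-SVP in the gas phase that comes to -86.2 kcal/mol.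

Now the other levels, beginning with the two that share a basis set. The first of this pair gives an 8.5 kcal/mol barrier in electronic energy above the separated molecules at B3LYP/6-31G(d)//B3LYP-D3(BJ)/def2-SVP in the gas phase. For the whole step it has a reaction energy in electronic energy between the separate, relaxed molecules of the two sides at B3LYP/6-31G(d)//B3LYP-D3(BJ)/def2-SVP in the gas phase that comes to -80.5 kcal/mol. Going from B3LYP-D3(BJ)/def2-SVP to B3LYP/6-31G(d)//B3LYP-D3(BJ)/def2-SVP, in electronic energy in the gas phase, raises the barrier, counted from the separated molecules, by 4.8 kcal/mol.

The second of the pair comes out with a 3.5 kcal/mol barrier in electronic energy above the separated molecules at B3LYP-D3(BJ)/6-31G(d)//B3LYP-D3(BJ)/def2-SVP in the gas phase. Across the whole step it shows a reaction energy in electronic energy between the separate, relaxed molecules of the two sides at B3LYP-D3(BJ)/6-31G(d)//B3LYP-D3(BJ)/def2-SVP in the gas phase that comes to -85.1 kcal/mol. Going from B3LYP-D3(BJ)/def2-SVP to B3LYP-D3(BJ)/6-31G(d)//B3LYP-D3(BJ)/def2-SVP, in electronic energy in the gas phase, moves the barrier, counted from the separated molecules, by 0.2 kcal/mol, which counts as about the same.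

Next is a different functional with a different basis set, which yields a 6.2 kcal/mol barrier in electronic energy above the separated molecules at M06-2X/6-311+G(d,p)//B3LYP-D3(BJ)/def2-SVP in the gas phase. The two sides of the reaction are separated there by a reaction energy in electronic energy between the separate, relaxed molecules of the two sides at M06-2X/6-311+G(d,p)//B3LYP-D3(BJ)/def2-SVP in the gas phase that comes to -87.3 kcal/mol. Going from B3LYP-D3(BJ)/def2-SVP to M06-2X/6-311+G(d,p)//B3LYP-D3(BJ)/def2-SVP, in electronic energy in the gas phase, raises the barrier, counted from the separated molecules, by 2.5 kcal/mol.

Two levels remain, and they share a basis set. The first of these gives a 5.8 kcal/mol barrier in electronic energy above the separated molecules at PBE0-D3(BJ)/def2-TZVP//B3LYP-D3(BJ)/def2-SVP in the gas phase. Its figure for the whole step is a reaction energy in electronic energy between the separate, relaxed molecules of the two sides at PBE0-D3(BJ)/def2-TZVP//B3LYP-D3(BJ)/def2-SVP in the gas phase that comes to -90.5 kcal/mol. Going from B3LYP-D3(BJ)/def2-SVP to PBE0-D3(BJ)/def2-TZVP//B3LYP-D3(BJ)/def2-SVP, in electronic energy in the gas phase, raises the barrier, counted from the separated molecules, by 2.1 kcal/mol.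

The last level has a 6.9 kcal/mol barrier in electronic energy above the separated molecules at ωB97M-V/def2-TZVP//B3LYP-D3(BJ)/def2-SVP in the gas phase. From partners to ring it shows a reaction energy in electronic energy between the separate, relaxed molecules of the two sides at ωB97M-V/def2-TZVP//B3LYP-D3(BJ)/def2-SVP in the gas phase that comes to -88.4 kcal/mol. Going from B3LYP-D3(BJ)/def2-SVP to ωB97M-V/def2-TZVP//B3LYP-D3(BJ)/def2-SVP, in electronic energy in the gas phase, raises the barrier, counted from the separated molecules, by 3.2 kcal/mol.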